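What the forecaster could see was the pair of drawn structures, the product, and the bonds that change; what it could not see was any energy, length or bond order from the calculation. The reaction is `N[O:8][CH3:5].C[CH:1]=[O:4]>>C[C@H:1]([O:4][CH3:5])[O:8]N`. As to the names used below, partner A is `C[CH:1]=[O:4]`, which bears C1 and O4, and partner B is `[CH3:5][O:8]N`, which bears C5 and O8. Read off the drawing, O8-C1 forms, C5-O4 forms and C5-O8 breaks. The methyl carbon C5 therefore leaves one oxygen atom and arrives at the other, while the oxygen atom that it leaves becomes attached to the former carbonyl carbon. The reacting atoms C1, O4, C5 and O8 close a ring of four atoms at the transition state.

From this alone the forecaster reasoned toward a barrier. It reasoned that a methyl group passed between two oxygen atoms would want them on opposite sides of the migrating carbon. The forecaster thought that a ring of four atoms could not offer such an arrangement. It reasoned further that a carbon-oxygen single bond would have to be given up while the carbonyl double bond was disturbed in the same event. The amino group on O8 was thought to help the attacking oxygen somewhat, but the forecaster judged that this could not make up for the cost of the cyclic array. The step was therefore expected to be costly beside an ordinary addition to a carbonyl group.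

On geometry, the forecaster pictured C5 roughly midway between its two oxygen atoms, and it expected both distances to be stretched beyond a normal single bond. The bond from O8 to C1 should, in the forecaster's view, be the shorter contact, because the forecaster judged the addition to the carbonyl carbon to be the less demanding part of the event. With making and breaking each thought to be about midway, the forecaster concluded that the transition state would be central.

The calculated geometry comes next, beginning with the new bond to the carbonyl carbon. The optimised saddle point has an O8-C1 distance of 1.57 Å at the transition state, against an O8-C1 distance of 1.42 Å at the product end of the path. On this contact, the blind forecast of 1.85 Å for O8-C1 at the transition state was 0.28 Å too long. The bond that the methyl group leaves starts from a C5-O8 distance of 1.41 Å at the reactant end of the path and stands at a C5-O8 distance of 2.00 Å at the transition state. The forecast of 1.95 Å for C5-O8 was 0.05 Å too short, which counts as a hit. For the remaining contact of the methyl carbon, C5-O4 at the transition state, 2.09 Å, is longer than C5-O8, 2.00 Å.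

How far each bond has come is a question for the bond orders, and here the charges are IAO charges and the bond orders are of Wiberg's kind, in the IAO basis, at B3LYP-D3(BJ)/def2-SVP. By that count, O8-C1 has made 71% of its change in bond order at the transition state, and C5-O8 has made 59% of its change in bond order. For the bond that receives the methyl group, C5-O4 has made 42% of its change in bond order. In the calculation, on average the three forming and breaking bonds stand at 57% of their change in bond order. Regarding the place of the saddle point along the path, the blind forecast that the transition state would be central holds: the transition state is central. The electron count of the two molecules can be followed as well: partner A has taken up 0.20 e of charge at the transition state, and partner B has given up 0.20 e of charge at the transition state.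

There remains the height of the saddle point. For what follows, energies are given in electronic energy at ωB97M-V/def2-TZVP//B3LYP-D3(BJ)/def2-SVP in the gas phase, unless something else is named, and a barrier is counted from the complex of the two partners. The two ends of the path are separated by a reaction energy in electronic energy between the minima at the two ends of the path at ωB97M-V/def2-TZVP//B3LYP-D3(BJ)/def2-SVP in the gas phase that comes to -1.7 kcal/mol. The climb itself has been evaluated with three functionals on one set of geometries; two of them are quoted beforehand. One evaluation yields a barrier in electronic energy above the complex of the two partners at B3LYP-D3(BJ)/def2-SVP in the gas phase that comes to 65.3 kcal/mol. Another yields a barrier in electronic energy above the complex of the two partners at M06-2X/def2-TZVP//B3LYP-D3(BJ)/def2-SVP in the gas phase that comes to 70.5 kcal/mol. The reference treatment of this discussion finds a barrier in electronic energy above the complex of the two partners at ωB97M-V/def2-TZVP//B3LYP-D3(BJ)/def2-SVP in the gas phase that comes to 67.8 kcal/mol. Set against that value, the blind forecast of 48.0 kcal/mol for the barrier in electronic energy above the complex of the two partners at ωB97M-V/def2-TZVP//B3LYP-D3(BJ)/def2-SVP in the gas phase was 19.8 kcal/mol too low.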